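`C[CH:1](C)[N+:5](C)(C)/C=[C-:4]/N`

Take the bonds around C1, C4 and N5, and ask which have to be made and which broken in this reaction: `C[CH:1](C)[N+:5](C)(C)/C=[C-:4]/N>>C[CH:1](C)/[C:4](N)=C\[N:5](C)C`. A class here gathers steps in which the same bonds change; in this step a carbon-carbon bond forms and a carbon-nitrogen bond breaks; its fellow members are steps that start from one molecule, from a public data set, recomputed here. In the steps of one class the same bonds change and the same ones share an atom; the members have at most 10 non-hydrogen atoms.

What do you have at the start? The reactant `C[CH:1](C)[N+:5](C)(C)/C=[C-:4]/N` is one neutral molecule with two formal charges on it. Where is the plus? On N5, an ammonium nitrogen with four carbons attached: two methyl groups, C1 and one carbon of a carbon-carbon double bond. C1 is the methine carbon of an isopropyl group, bearing two methyl groups and one hydrogen. And the minus? It stands on C4, the other carbon of that double bond, which bears an amino group and no hydrogen. The carbon between N5 and C4 is unlabelled and carries one hydrogen. Which bonds change, then? C1-C4 forms and C1-N5 breaks, in the same step. The product `C[CH:1](C)/[C:4](N)=C\[N:5](C)C` has its new bond from C4 to the isopropyl group. C4 now bears that group and the amino group, N5 is a neutral amine nitrogen with three carbons attached, and neither atom bears a formal charge.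

Both barriers count from the minimum at the reactant end of the path, at B3LYP-D3(BJ)/def2-SVP in the gas phase, with geometries and harmonic frequencies of that level; in this class one molecule passes through the saddle point. Vibrations keep half a quantum each even at absolute zero: the zero-point energy; its change on the way to the saddle point goes into the barrier. This step's barrier is 30.6 kcal/mol in electronic energy and 27.8 kcal/mol with zero-point energy: a correction of -2.8 kcal/mol. Counted over 135 of the class's steps, the correction has a median of -1.7 kcal/mol; the middle four fifths reach from -2.8 kcal/mol to -1.0 kcal/mol; the step told here lies at the lower end of that range. For a further step of the class: its electronic barrier less 1.7 kcal/mol, margin 1.1 kcal/mol: enough in at least four of five counted steps. Checked on this step itself: 28.9 kcal/mol from the rule, 27.8 kcal/mol from the calculation, a distance of 1.1 kcal/mol, inside the margin. This step's electronic barrier is better taken from ωB97M-V/def2-TZVP, which on the same geometries gives 38.9 kcal/mol.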